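`C[C:2]#[N+:6][CH2-:7].CCO[C:1]1=[CH:8]CCC1`

Two new bonds have to be made in this step, C2-C1 and C7-C8, and you can find both in the reaction as drawn: `C[C:2]#[N+:6][CH2-:7].CCO[C:1]1=[CH:8]CCC1>>CCO[C@@:1]12CCC[C@@H:8]1[CH2:7][N:6]=[C:2]2C`. As drawn, no bond comes apart, and the double bond C1-C8 drops to a single bond. Start with the left-hand partner. N6 stands between C2 and C7, with a formal positive charge on N6 and a formal negative charge on C7, the methylene end. C2 carries a methyl group. Now the right-hand partner. It is a five-membered carbon ring with one double bond and an ethoxy group on it. You will find that ethoxy group on C1, while C8 carries one hydrogen, and a chain of three carbons links C1 to C8 around the ring. Join C2 to C1 and C7 to C8, and a new ring closes through C1, C2, N6, C7 and C8. Keep these five labels in front of you for the rest of the path.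

Now read the product. It holds two five-membered rings that share one bond. N6 is bound to C2 by a double bond and to C7 by a single bond. C1 ends up bound to the oxygen of the ethoxy group, to C2, to C8 and to a ring carbon.

The step drawn here, read from left to right, is a 1,3-dipolar cycloaddition of a nitrile ylide to an alkene. The path runs in one stage.

Two conventions hold from here on. Bond orders are Wiberg bond orders in the IAO basis and charges are IAO charges. What follows is electronic energy at B3LYP-D3(BJ)/def2-SVP in the gas phase, with each barrier counted from the complex of the two partners, wherever nothing else is named.

Where does the transition state lie? The transition state lies at 32% of the stretch of the path in which the bonds change. How far have the bond changes come there? Judged by how far the bond changes have come at the transition state, 25% on average (under 40% early, over 60% late), the transition state is early; the per cent of the stretch says where it lies on the way, which is another measure. Now look at C2-C1 and C7-C8: once 32% of the stretch of the path in which the bonds change lies behind, the electronic energy at B3LYP-D3(BJ)/def2-SVP in the gas phase has come to 15.2 kcal/mol above the complex of the two partners; C2-C1 measures 2.33 Å (bond order 0.24), C7-C8 measures 2.55 Å (0.24). How high is the climb? The climb comes out as a 15.2 kcal/mol barrier in electronic energy above the complex of the two partners at B3LYP-D3(BJ)/def2-SVP in the gas phase. Beside it stands a 16.5 kcal/mol barrier in electronic energy above the complex of the two partners at ωB97M-V/def2-TZVP//B3LYP-D3(BJ)/def2-SVP in the gas phase.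

Go on along the path and look at C2-C1 and C7-C8 again: once 99% of the stretch of the path in which the bonds change lies behind, the electronic energy at B3LYP-D3(BJ)/def2-SVP in the gas phase has come to 45.1 kcal/mol below the complex of the two partners; C2-C1 measures 1.69 Å (bond order 0.88), C7-C8 measures 1.71 Å (0.94). At 99% of that stretch the path is not yet at its end: the energy there lies 13.9 kcal/mol above the minimum at the product end of the path. The calculation gives a reaction energy that comes to -59.0 kcal/mol in electronic energy between the minima at the two ends of the path at B3LYP-D3(BJ)/def2-SVP in the gas phase. On the same geometries the more reliable ωB97M-V/def2-TZVP gives this step a reaction energy of -68.5 kcal/mol.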